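The formyl member: `CC(C)/[CH:4]=[S+:1]/[O-:3].O=C[CH:2]=[CH2:9]>>CC(C)[C@@H:4]1[S:1][O:3][C@H:2](C=O)[CH2:9]1`

The trifluoroacetyl member: `CC(C)/[CH:4]=[S+:1]/[O-:3].O=C(C(F)(F)F)[CH:2]=[CH2:9]>>CC(C)[C@H:4]1[S:1][O:3][C@@H:2](C(=O)C(F)(F)F)[CH2:9]1`

Each of the two reactions drawn here, read from left to right, is a 1,3-dipolar cycloaddition of a sulfine (a thiocarbonyl oxide) to an alkene.

What stays the same in the formyl member and the trifluoroacetyl member is the sulfine: C4 carries an isopropyl group and one hydrogen and is double-bonded to S1, which bears a formal positive charge and holds O3, with a formal negative charge. The alkene partner in each member has a methylene end, C9, double-bonded to C2, and C2 carries one hydrogen and the varied group. Two bonds form in each reaction: C4-C9 and O3-C2. No drawn bond breaks. C4-S1 drops to a single bond, and C9-C2 drops to a single bond. The one change lies in the group on C2: a formyl group in the formyl member, a trifluoroacetyl group in the trifluoroacetyl member. Each group is joined through its carbonyl carbon to C2, an atom of the new bond O3-C2. That carbonyl carbon bears a hydrogen in the formyl member and a trifluoromethyl group in the trifluoroacetyl member. Each product is a five-membered ring of S1, O3, C2, C9 and C4, with the isopropyl group on C4 and the varied group on C2.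

The kind of energy and the level stay the same throughout: electronic energy, at B3LYP-D3(BJ)/def2-SVP; which barrier is the lower is said only for gaps over 1.0 kcal/mol; the two barriers have the same kind of zero: the separated molecules; the geometries come from the gas phase for both media. In the gas phase the calculation gives 7.4 kcal/mol for the formyl member and 5.3 kcal/mol for the trifluoroacetyl member, a gap of 2.1 kcal/mol with the trifluoroacetyl member as the lower. In a conductor-like polarizable continuum model of acetonitrile one finds a barrier of 7.6 kcal/mol for the formyl member and of 5.7 kcal/mol for the trifluoroacetyl member: the two lie 1.9 kcal/mol apart, and the trifluoroacetyl member has the lower barrier. Going from the gas phase to the conductor-like model of acetonitrile, the barrier of the formyl member moves by +0.2 kcal/mol, that of the trifluoroacetyl member by +0.4 kcal/mol: the gap (the trifluoroacetyl member's barrier less the formyl member's) goes from -2.1 kcal/mol to -1.9 kcal/mol and so moves by 0.2 kcal/mol. Over 436 counted pairs, made of 356 reactions of this class, by size, the median move is 2.2 kcal/mol for a barrier and 0.7 kcal/mol for a gap, and eight gaps of ten move by 1.1 kcal/mol or less; counted over the 297 pairs whose gap is called in the gas phase: the same order in the conductor-like model of acetonitrile in 252, the other order in none, too close to call in 45; the count takes in this pair too. With a further pair of the class in view, the gap in the conductor-like model of acetonitrile is estimated as the gap in the gas phase, plus or minus 1.1 kcal/mol in eight cases of ten; the barriers themselves move at least twice as far: 2.2 kcal/mol in the median against 0.7 kcal/mol; these numbers are on the change of medium alone, not on how true the continuum model is. Worked on this pair: a move of 0.2 kcal/mol, within the allowance of 1.1 kcal/mol; the pair's order holds: the trifluoroacetyl member has the lower barrier in the gas phase and in the conductor-like model of acetonitrile.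

How often such an estimate holds was counted on some computed cases of the class; for further cases it may hold less often.

The members are compared by their endo transition states, and the exo ones are left out. Oxidised sulfur needs a larger basis than def2-SVP. Outside that comparison, on the same geometries, the more reliable ωB97M-V/def2-TZVP gives gas-phase barriers of 19.0 kcal/mol for the formyl member and 18.3 kcal/mol for the trifluoroacetyl member. By those values the two barriers are too close to rank. In acetonitrile, by the same solvent shifts as above, they become 19.2 kcal/mol for the formyl member and 18.7 kcal/mol for the trifluoroacetyl member, so there the two barriers are too close to rank.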